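Start with what sits on the reacting atoms, before any calculation is asked for anything. In `CC[C:3]#[N+:4][CH2-:9]` the chain runs from C3 through N4 to the methylene end C9, and C3 bears an ethyl group. In `C[C:1]#[C:5]c1cccc(F)c1` the triple bond joins C1, which bears a methyl group, to C5, which bears a meta-fluorophenyl ring.

Each end of the chain must bond to one carbon of the triple bond, and that can happen in two ways. In path 2, C3-C5 and C9-C1 form, and the product is `CC[C:3]1=[N:4][CH2:9][C:1](C)=[C:5]1c1cccc(F)c1`. In path 1, C3-C1 and C9-C5 form, and the product is `CCC1=NCC(c2cccc(F)c2)=C1C`. Each product holds a ring of five atoms. In the product of path 2 the aryl ring stands on the carbon next to the one with the ethyl group; in the product of path 1 the methyl group stands there.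

Can the drawings alone choose between the two? The forecaster reasoned that the chain would be electron-rich, with the largest amplitude of its filled orbital on C9. The forecaster reasoned that the aryl ring would pull the empty orbital of the alkyne toward the remote carbon C1. It reasoned that C9 would attack C1 on path 2 and that the charge left on C5 would spread into the ring. The forecaster argued that path 1 would leave that charge on C1, with only the methyl group beside it. The forecaster expected that path 2 would have the lower barrier.

Read every energy as electronic energy at ωB97M-V/def2-TZVP on geometries from B3LYP-D3(BJ)/def2-SVP in the gas phase unless the sentence names something else, and every barrier as measured from the separated molecules. On the barriers themselves, the blind forecast that path 2 would have the lower barrier does not hold: the barrier in electronic energy above the separated molecules at ωB97M-V/def2-TZVP//B3LYP-D3(BJ)/def2-SVP in the gas phase on path 2, 8.6 kcal/mol, and that on path 1, 8.8 kcal/mol, are about the same.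

A barrier is one number, and it leaves open what the atoms are doing at the top. What has to be known next is how each transition state is built, bond by bond. How evenly does path 2 bring its two pairs of atoms in? By distance, C3-C5 at the transition state of path 2, 2.47 Å, and C9-C1, 2.47 Å, are about the same. And the rival route? In its optimised structure, C9-C5 at the transition state of path 1, 2.61 Å, is longer than C3-C1, 2.35 Å.

A distance is one measure of a forming bond, and the bond order is another. The bond orders are of Wiberg's kind, in the IAO basis, at B3LYP-D3(BJ)/def2-SVP. Taking the bonds of path 2 one at a time, C3-C5 stands at 15% of its change in bond order at the transition state of path 2, while C9-C1 stands at 21% of its change in bond order. Turning to the bonds of path 1, C3-C1 stands at 22% of its change in bond order at the transition state of path 1, while C9-C5 stands at 16% of its change in bond order.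

Where do these structures stand on the way from the separated molecules to the ring? The transition state is early in both paths.

Now the gap itself has to be examined. How wide is it? The barrier in electronic energy above the separated molecules at ωB97M-V/def2-TZVP//B3LYP-D3(BJ)/def2-SVP in the gas phase of path 1 and that of path 2 lie 0.2 kcal/mol apart, which counts as about the same. Can a sceptic name one of the two on that figure? Path 2 and path 1 lie too close to name a winner.

A reaction energy belongs to the far end of a path, and the two products differ in where their groups sit. Do they stand apart in energy? The reaction energy in electronic energy between the separate, relaxed molecules of the two sides at ωB97M-V/def2-TZVP//B3LYP-D3(BJ)/def2-SVP in the gas phase on path 2, -94.9 kcal/mol, and that on path 1, -95.1 kcal/mol, are about the same.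

What remains is a check with the method behind the geometries. The barrier in electronic energy above the separated molecules at B3LYP-D3(BJ)/def2-SVP in the gas phase on path 2, 5.8 kcal/mol, and that on path 1, 5.8 kcal/mol, are about the same.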